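Look at the two molecules as drawn before anything else. The diene `[CH2:9]=[CH:1]/[CH:8]=[CH:5]/C` carries a methyl group on C5, while its other end, C9, is a plain methylene carbon. In the alkene `[CH2:6]=[C:3](C)[N+](=O)[O-]`, C3 bears both a methyl group and the nitro group, and C6 is again a methylene carbon. With labels, the whole step reads `C/[CH:5]=[CH:8]/[CH:1]=[CH2:9].C[C:3]([N+](=O)[O-])=[CH2:6]>>C[C@H:5]1[CH:8]=[CH:1][CH2:9][CH2:6][C@@:3]1(C)[N+](=O)[O-]`.

Which bonds must change? C9-C6 forms and C5-C3 forms, and that closes the cyclohexene ring of `C[C@H:5]1[CH:8]=[CH:1][CH2:9][CH2:6][C@@:3]1(C)[N+](=O)[O-]`. Inside the diene, C9-C1 drops to a single bond, C8-C5 drops to a single bond, and C1-C8 rises to a double bond. In the alkene, C6-C3 drops to a single bond. At the saddle point the reacting atoms form a ring of six atoms, and the approach is endo.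

Now you need an energy, and an energy needs a convention: the level is B3LYP-D3(BJ)/def2-SVP in the gas phase and the energies are given in electronic energy, unless something else is named; a barrier is counted from the separated molecules. The saddle point and the minima on both sides were optimised at that level, and every other level here is a single point on those structures. How much does the barrier of this step differ once you change the level?

Take the shifts in turn, starting with the level that keeps the basis set of the geometry. In electronic energy in the gas phase, the change from B3LYP-D3(BJ)/def2-SVP to PBE0-D3(BJ)/def2-SVP//B3LYP-D3(BJ)/def2-SVP lowers the barrier, counted from the separated molecules, by 1.5 kcal/mol. Next, in electronic energy in the gas phase, the change from B3LYP-D3(BJ)/def2-SVP to M06-2X/6-31G(d)//B3LYP-D3(BJ)/def2-SVP raises the barrier, counted from the separated molecules, by 2.7 kcal/mol. And with this functional in the triple-zeta basis? In electronic energy in the gas phase, the change from B3LYP-D3(BJ)/def2-SVP to M06-2X/def2-TZVP//B3LYP-D3(BJ)/def2-SVP raises the barrier, counted from the separated molecules, by 6.9 kcal/mol. For the remaining level, in electronic energy in the gas phase, the change from B3LYP-D3(BJ)/def2-SVP to ωB97M-V/def2-TZVP//B3LYP-D3(BJ)/def2-SVP raises the barrier, counted from the separated molecules, by 8.5 kcal/mol.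

What are the barriers themselves? The starting value is a barrier of 7.4 kcal/mol in electronic energy above the separated molecules at B3LYP-D3(BJ)/def2-SVP in the gas phase. The calculation then gives a barrier of 5.9 kcal/mol in electronic energy above the separated molecules at PBE0-D3(BJ)/def2-SVP//B3LYP-D3(BJ)/def2-SVP in the gas phase. Next you have a barrier of 10.1 kcal/mol in electronic energy above the separated molecules at M06-2X/6-31G(d)//B3LYP-D3(BJ)/def2-SVP in the gas phase. After that comes a barrier of 14.3 kcal/mol in electronic energy above the separated molecules at M06-2X/def2-TZVP//B3LYP-D3(BJ)/def2-SVP in the gas phase. The list closes with a barrier of 15.8 kcal/mol in electronic energy above the separated molecules at ωB97M-V/def2-TZVP//B3LYP-D3(BJ)/def2-SVP in the gas phase.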